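The question is this: for the step `CC(=O)c1ccc[c:2]([O:4]/[C:1](C)=[N:9]/C)c1>>CC(=O)c1ccc[c:2]([N:9](C)[C:1](C)=[O:4])c1`, how high is the barrier, and how far does the number differ from level to level on the same structures?

C2-N9 has to be made and C2-O4 has to be broken. Reading the drawn structures, the ring carbon C2 starts out bonded to O4 and ends up bonded to N9. The three atoms O4, C1 and N9 change with it: O4-C1 rises to a double bond and C1-N9 drops to a single bond. In the reactant N9 has two neighbours, C1 and the carbon of its methyl group. In the product it has three, with C2 as the new one. O4 starts with two neighbours, C2 and C1, and ends with C1 alone. C1 keeps its methyl group and stays bonded to both O4 and N9. The acetyl group stands meta to C2 on the six-membered ring in both structures.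

The step drawn here, read from left to right, is a Chapman rearrangement.

The saddle point and the minima on both sides were optimised at B3LYP-D3(BJ)/def2-SVP, the geometry's own level. Every other level in this answer is a single point on those structures. Four questions are open. How high is the saddle point above the reactant at the geometry's own level? What do the other levels give for that same saddle point? What does the product side come to at each level? And how large is each shift in the barrier against the geometry's own level?

For everything that comes next, energies are given in electronic energy at B3LYP-D3(BJ)/def2-SVP in the gas phase, unless something else is named, and a barrier is counted from the reactant at its lowest located minimum. Starting from the geometry's own level, the calculation finds a 40.7 kcal/mol barrier in electronic energy above the reactant at its lowest located minimum at B3LYP-D3(BJ)/def2-SVP in the gas phase. The next single point changes the basis set alone and comes to a 39.3 kcal/mol barrier in electronic energy above the reactant at its lowest located minimum at B3LYP-D3(BJ)/def2-TZVP//B3LYP-D3(BJ)/def2-SVP in the gas phase. A different functional on that same basis set gives a 40.0 kcal/mol barrier in electronic energy above the reactant at its lowest located minimum at ωB97M-V/def2-TZVP//B3LYP-D3(BJ)/def2-SVP in the gas phase. The remaining single point returns to the basis set of the geometry, with a third functional, and yields a 41.2 kcal/mol barrier in electronic energy above the reactant at its lowest located minimum at ωB97X-D/def2-SVP//B3LYP-D3(BJ)/def2-SVP in the gas phase.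

Now the product side, level by level. The geometry's own level gives a reaction energy in electronic energy between the separate, relaxed molecules of the two sides at B3LYP-D3(BJ)/def2-SVP in the gas phase that comes to -20.2 kcal/mol. The change of basis set alone gives a reaction energy in electronic energy between the separate, relaxed molecules of the two sides at B3LYP-D3(BJ)/def2-TZVP//B3LYP-D3(BJ)/def2-SVP in the gas phase that comes to -20.2 kcal/mol. The second functional has a reaction energy in electronic energy between the separate, relaxed molecules of the two sides at ωB97M-V/def2-TZVP//B3LYP-D3(BJ)/def2-SVP in the gas phase that comes to -20.1 kcal/mol. The third functional has a reaction energy in electronic energy between the separate, relaxed molecules of the two sides at ωB97X-D/def2-SVP//B3LYP-D3(BJ)/def2-SVP in the gas phase that comes to -21.8 kcal/mol.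

That leaves the shifts in the barrier. Taking the levels in the same sequence, going from B3LYP-D3(BJ)/def2-SVP to B3LYP-D3(BJ)/def2-TZVP//B3LYP-D3(BJ)/def2-SVP, in electronic energy in the gas phase, lowers the barrier, counted from the reactant at its lowest located minimum, by 1.4 kcal/mol. Next in that sequence, going from B3LYP-D3(BJ)/def2-SVP to ωB97M-V/def2-TZVP//B3LYP-D3(BJ)/def2-SVP, in electronic energy in the gas phase, moves the barrier, counted from the reactant at its lowest located minimum, by 0.7 kcal/mol, which counts as about the same. And for the remaining level, going from B3LYP-D3(BJ)/def2-SVP to ωB97X-D/def2-SVP//B3LYP-D3(BJ)/def2-SVP, in electronic energy in the gas phase, moves the barrier, counted from the reactant at its lowest located minimum, by 0.5 kcal/mol, which counts as about the same.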